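Which bonds have to be made and broken, and between which labelled atoms, to reach the right-hand side of `O=[C:9]=[CH:4]Cl.C1C[CH:1]=[CH:3]1>>O=[C:9]1[C@@H:4](Cl)[C@@H:1]2CC[C@H:3]12`? As drawn, from left to right, this step is a [2+2] cycloaddition of a ketene with an alkene to a cyclobutanone. C4-C1 and C9-C3 are the two new bonds, C4-C9 drops to a single bond, and C3-C1 drops to a single bond; no bond is lost outright. The ketene `O=[C:9]=[CH:4]Cl` has its central carbon C9 doubly bonded to oxygen and to C4, and C4 carries one chlorine and one hydrogen. The alkene `[CH:1]1=[CH:3]CC1` is a four-membered carbon ring with two methylene carbons. Its double bond joins C1 and C3, and each of these bears one hydrogen and one methylene carbon. The product `O=[C:9]1[C@@H:4](Cl)[C@@H:1]2CC[C@H:3]12` consists of two four-membered rings sharing one edge. That edge is C1-C3. C9 is the carbonyl carbon of the cyclobutanone ring, bonded to C4 and C3, and the drawing gives C4, C1 and C3 defined configurations. By reaction energy is meant the difference between the separate, relaxed molecules of the two sides; both levels are run on one set of geometries, from B3LYP-D3(BJ)/def2-SVP; the energies are electronic, in the gas phase. From M06-2X/def2-TZVP to ωB97M-V/def2-TZVP this step's reaction energy goes from -34.9 kcal/mol to -37.7 kcal/mol; the shift is -2.8 kcal/mol. For this class (85 counted steps), the shift has a median of -2.9 kcal/mol, eight of ten from -3.6 kcal/mol to -2.5 kcal/mol; among those counted, this step lies inside that span. For a further step of this class, the estimate of the reaction energy at ωB97M-V/def2-TZVP is the value at M06-2X/def2-TZVP less 2.9 kcal/mol, usually to within 0.7 kcal/mol, as far as that span reaches from the median; the margin is on the shift between the two levels alone, not on how accurate either level is. This step by the rule: -34.9 kcal/mol less 2.9 kcal/mol comes to -37.8 kcal/mol, against -37.7 kcal/mol at ωB97M-V/def2-TZVP, a gap of 0.1 kcal/mol, inside the margin.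

How often such an estimate holds was counted on some computed cases of the class; for further cases it may hold less often.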